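Reaction as drawn, `[CH2:3]=[O+:6][O-:2].O=C1CCC[CH:1]=[C:8]1F>>O=C1CCC[C@@H:1]2[O:2][O:6][CH2:3][C@:8]12F`: on the alkene side, fluorine sits on C8 and the ring ketone carbon stands right next to C8, while C1 carries one hydrogen.

The step drawn here, read from left to right, is a 1,3-dipolar cycloaddition of a carbonyl oxide to an alkene.

On the left stand two separate molecules. The carbonyl oxide `[CH2:3]=[O+:6][O-:2]` is a three-atom chain: the methylene carbon C3 at one end, O6 in the middle with a formal plus charge, and O2 at the other end with a formal minus charge. The alkene `O=C1CCC[CH:1]=[C:8]1F` is a six-membered ring ketone with the C8-C1 double bond inside the ring. On the right stands one neutral molecule, `O=C1CCC[C@@H:1]2[O:2][O:6][CH2:3][C@:8]12F`, with two fused rings: the six-membered carbon ring and a new five-membered ring that contains two adjacent oxygens. Two bonds form. The new bond C3-C8 joins the methylene end to the fluorine-bearing carbon, and the new bond O2-C1 joins the terminal oxygen to the other alkene carbon. C3-O6 drops to a single bond, and C8-C1 drops to a single bond as well. Both formal charges are gone in the product, and C1 and C8 are drawn there as stereocentres.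

The class is one in which two molecules become one; everything here is at B3LYP-D3(BJ)/def2-SVP in the gas phase, the geometries and harmonic frequencies too; both reaction energies are differences between the separate, relaxed molecules of the two sides, product side less reactant side; 298.15 K, every species an ideal gas at 1 atm. In electronic energy the reaction energy is -62.5 kcal/mol, in free energy -45.1 kcal/mol: this step's correction comes to +17.4 kcal/mol. The entropy term alone comes to +13.8 kcal/mol: the product is one molecule where two moved and turned freely, and that motion is now vibration; the remaining +3.6 kcal/mol of the correction comes from zero-point energy and thermal enthalpy. Over 22,021 computed steps of every class in which two molecules become one (up to 28 non-hydrogen atoms), the correction has a median of +18.1 kcal/mol, and four in five lie between +16.1 kcal/mol and +19.7 kcal/mol; without a class to go by, the estimate is the electronic reaction energy plus 18.1 kcal/mol, give or take 2.0 kcal/mol. The margin is too narrow for some kinds of joining, though, whose correction is only about 15 kcal/mol. +17.9 kcal/mol is the median correction of 241 counted steps of this one class; four in five of them lie from +17.2 kcal/mol to +18.6 kcal/mol; this step lies inside that range. The finer rule puts the reaction energy in free energy of a further step of the class at its electronic reaction energy plus 17.9 kcal/mol, margin 0.7 kcal/mol (how far that range reaches from its median); what the margin covers is the correction's spread, not the error of a reaction energy. This step by the coarser rule: -44.4 kcal/mol, against -45.1 kcal/mol from the calculation, a gap of 0.7 kcal/mol, inside that rule's margin of 2.0 kcal/mol. The class's rule, worked likewise: -62.5 kcal/mol plus 17.9 kcal/mol gives -44.6 kcal/mol, 0.5 kcal/mol from the computed -45.1 kcal/mol, inside the class's margin of 0.7 kcal/mol; of the two the class's rule lands nearer.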